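Can you take me along this step, from the two reactants to the ring?

Gladly, and we start with the drawing: `C/[N+:6]([CH2-:7])=[CH:1]\[C:4](C)=O.[CH:8]#[CH:3]>>C[N:6]1[CH2:7][CH:3]=[CH:8][C@H:1]1[C:4](C)=O`. On the left stands `[CH2-:7]/[N+:6](C)=[CH:1]/[C:4](C)=O`. Its N6 carries a methyl group and a formal positive charge. N6 is joined to C7, a methylene end with a formal negative charge, and by a double bond to C1. C1 bears one hydrogen and an acetyl group, whose carbonyl carbon is C4. Beside it stands `[CH:8]#[CH:3]`, an alkyne with one hydrogen on each of C8 and C3.

The step drawn here, read from left to right, is a 1,3-dipolar cycloaddition of an azomethine ylide to an alkyne.

Now compare the two sides of the drawing. Two bonds form, C1-C8 and C7-C3. C1, at one of the new bonds, bears the acetyl group, and C7, at the other, bears two hydrogens. These bonds join the partners at both ends, so a ring closes. The product `C[C:4](=O)[C@@H:1]1[CH:8]=[CH:3][CH2:7][N:6]1C` holds a five-membered ring with one nitrogen in it. C8-C3, drawn triple on the left, is drawn double on the right, C1-N6 goes from double to single, and the methyl group stays on N6.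

For everything that comes next, energies are given in electronic energy at B3LYP-D3(BJ)/def2-SVP in the gas phase and a barrier is counted from the complex of the two partners, unless something else is named. In the same way, bond orders are Wiberg bond orders in the IAO basis.

Now look at two pairs of atoms, C1 with C8 and C7 with C3. 1% of the way along the stretch of the path in which the bonds change, the electronic energy at B3LYP-D3(BJ)/def2-SVP in the gas phase lies 4.4 kcal/mol above the complex of the two partners; C1-C8 measures 2.83 Å (bond order 0.05), C7-C3 measures 2.83 Å (0.05).

Where on this stretch does the transition state lie? The transition state comes at 36% of the stretch of the path in which the bonds change.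

How high is the barrier to reach it? The calculation gives a barrier of 9.1 kcal/mol at B3LYP-D3(BJ)/def2-SVP in the gas phase, in electronic energy, above the complex of the two partners. Right beside it stands a barrier of 9.8 kcal/mol at ωB97M-V/def2-TZVP//B3LYP-D3(BJ)/def2-SVP in the gas phase, in electronic energy, above the complex of the two partners.

How far have C1-C8 and C7-C3 come at the transition state, taken as a pair? The two forming bonds have made 25% of their change in bond order at the transition state, on average: by that measure (under 40% early, over 60% late) it is early; where it lies on the way, in per cent of the stretch, is another measure.

The path has a single stage.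

Turn again to the atoms C1, C8, C7 and C3. 98% of the way along the stretch of the path in which the bonds change, the electronic energy at B3LYP-D3(BJ)/def2-SVP in the gas phase lies 44.7 kcal/mol below the complex of the two partners; C1-C8 measures 1.73 Å (bond order 0.88), C7-C3 measures 1.54 Å (0.98).

From the point at 98% of that stretch the energy has 9.7 kcal/mol yet to fall to the minimum at the product end of the path. The step has a -54.4 kcal/mol reaction energy at B3LYP-D3(BJ)/def2-SVP in the gas phase, in electronic energy, between the minima at the two ends of the path.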